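`CC(C)/[CH:1]=[N+:2]1\CCC(=O)[N-:6]1.C[N:9]=[CH2:4]`

Two bonds have to be made, C1-N9 and N6-C4, and nothing is broken outright in the drawing. C1-N2 drops to a single bond, and N9-C4 drops to a single bond. The reaction as drawn is `CC(C)/[CH:1]=[N+:2]1\CCC(=O)[N-:6]1.C[N:9]=[CH2:4]>>CC(C)[C@H:1]1[N:2]2CCC(=O)[N:6]2[CH2:4][N:9]1C`.

The step drawn here, read from left to right, is a 1,3-dipolar cycloaddition of an azomethine imine to an imine.

In the dipole, N2 carries the positive formal charge and N6, its ring neighbour, the negative one. C1 is doubly bonded to N2 and bears an isopropyl group and a hydrogen. N6 is also bonded to the carbonyl carbon of the ring, and two methylene groups complete the ring on the way back to N2. In the imine, C4 is a methylene end doubly bonded to N9, and N9 bears a methyl group. The new ring closes through C1, N9, C4, N6 and N2. C4 ends as a ring methylene between N6 and N9, and the isopropyl group and the methyl group end up on adjacent atoms of that ring. The drawn product holds two five-membered rings and carries no formal charge. The transition state has the exo shape.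

Three things stay open: the place of the transition state on the path, its height, and the state of the two forming bonds there.

Energies come in now: unless something else is named, barriers are counted from the complex of the two partners and given in electronic energy, in the gas phase, at B3LYP-D3(BJ)/def2-SVP. For the bonds, by bond order is meant the Wiberg bond order in the IAO basis, by charge the IAO charge.

How far apart do C1 and N9 stand, and N6 and C4, on the way up? The point at 24% of the stretch of the path in which the bonds change has an electronic energy at B3LYP-D3(BJ)/def2-SVP in the gas phase of 7.8 kcal/mol above the complex of the two partners, with 2.47 Å for C1-N9 (bond order 0.10), 2.47 Å for N6-C4 (0.11).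

Where does the transition state lie? The transition state is reached at 58% of the stretch of the path in which the bonds change. The bonds to look at there are C1-N9 and N6-C4, and the point at 58% of the stretch of the path in which the bonds change has an electronic energy at B3LYP-D3(BJ)/def2-SVP in the gas phase of 14.7 kcal/mol above the complex of the two partners, with 2.02 Å for C1-N9 (bond order 0.43), 2.08 Å for N6-C4 (0.39).

How high is that transition state? The calculation finds a barrier of 14.7 kcal/mol at B3LYP-D3(BJ)/def2-SVP in the gas phase, in electronic energy, above the complex of the two partners. Beside it stands a barrier of 15.2 kcal/mol at ωB97M-V/def2-TZVP//B3LYP-D3(BJ)/def2-SVP in the gas phase, in electronic energy, above the complex of the two partners.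

And how far have the two forming bonds moved at the transition state? At the transition state the two forming bonds stand, on average, at 42% of their change in bond order; under 40% counts as early and over 60% as late, so it is central; the per cent of the stretch measures something else, the place on the way. Along the path the bonds change in one stage.

Beyond the summit, the point at 58% of the stretch of the path in which the bonds change is not the path's end: its energy stands 34.0 kcal/mol above the minimum at the product end of the path. The step has a reaction energy of -19.3 kcal/mol at B3LYP-D3(BJ)/def2-SVP in the gas phase, in electronic energy, between the minima at the two ends of the path.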